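On seeing the structures, the forecaster pictured a ring closure within one molecule. In `CC(=O)C(=O)[C:7]#[C:2][N:3](C)C` the dimethylamino nitrogen N3 is bonded to the alkyne carbon C2, and the other alkyne carbon, C7, carries the diketone chain. In `CC(=O)C(=O)[C:7]1=[C-:2][N+:3]1(C)C` a new bond N3-C7 forms, so N3, C2 and C7 make up a ring of three atoms; N3 is drawn with a formal positive charge and C2 with a formal negative one. No bond breaks, and C7-C2 drops to a double bond as drawn.

The forecaster reasoned that the lone pair on nitrogen would be spread into the alkyne and toward the diketone. It reasoned that this spreading should work against the closure, since the lone pair would be harder to call on and the carbon under attack would already hold extra electron density. The forecaster thought that the two carbonyl groups would do nothing for the negative charge on the ring carbon next to nitrogen. The forecaster concluded that the product should lie high above the reactant. From that it inferred that the barrier should be high and that the transition state would be late. The alkyne was expected to be strongly bent at that point, and the new bond was expected to be close to its ring length.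

The geometry comes before the energies. The path runs in one stage. At the saddle point the calculation gives N3-C7 measuring 1.92 Å at the transition state, and the closed ring shows N3-C7 measuring 1.44 Å at the product end of the path. The new bond is thus further from its ring length at the saddle point than the forecaster's reasoning suggested. How far the bonds have changed is a matter of bond orders, and here bond orders are Wiberg bond orders in the IAO basis and charges are IAO charges, at B3LYP-D3(BJ)/def2-SVP. The calculation gives N3-C7 with a bond order of 0.44 at the transition state, C7-C2 with a bond order of 1.85 and N3-C2 with a bond order of 0.96. On this scale N3-C7 has covered 41% of the way to its product bond order. The charges on the two atoms that join are the next question. The calculation gives a charge of -0.15 e on C7 at the reactant end of the path and a charge of -0.12 e on N3. For the saddle point it gives a charge of 0.05 e on C7 at the transition state and a charge of -0.07 e on N3.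

Now the energies, for which a convention is needed: barriers are counted from the minimum at the reactant end of the path; unless something else is named they are given in electronic energy, in the gas phase, at M06-2X/def2-TZVP//B3LYP-D3(BJ)/def2-SVP. For the closure the calculation gives a barrier of 78.3 kcal/mol in electronic energy above the minimum at the reactant end of the path at M06-2X/def2-TZVP//B3LYP-D3(BJ)/def2-SVP in the gas phase. For the whole step it gives a reaction energy of 42.9 kcal/mol in electronic energy between the minima at the two ends of the path at M06-2X/def2-TZVP//B3LYP-D3(BJ)/def2-SVP in the gas phase.

The verdicts come item by item. On the length of the new bond: the blind forecast of 1.85 Å for N3-C7 at the transition state came out 0.07 Å too short, which counts as a hit. On the place of the saddle point along the path: the blind forecast that the transition state would be late does not hold: the saddle point is central. On the height of the barrier: the blind forecast of 45.0 kcal/mol for the barrier in electronic energy above the minimum at the reactant end of the path at M06-2X/def2-TZVP//B3LYP-D3(BJ)/def2-SVP in the gas phase came out 33.3 kcal/mol too low.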